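In `CO[C@H:1]([CH2:3][CH:5]=[CH2:6])[C:4](F)=[CH2:8]>>CO/[CH:1]=[C:4](/F)[CH2:8][CH2:6][CH:5]=[CH2:3]`, C1 bears a methoxy group and stands between C3 and C4. C4 bears a fluorine atom and is double-bonded to the methylene end C8, while C3 is a methylene group joined to C5, which is double-bonded to the methylene end C6. Read from the two drawings, C6-C8 forms and C3-C1 breaks; C5-C3 rises to a double bond and C1-C4 rises to a double bond, while C6-C5 drops to a single bond and C4-C8 drops to a single bond. The methoxy group stays on C1 and the fluorine atom stays on C4. The step drawn here, read from left to right, is a Cope rearrangement.

The saddle point of this step and the minima on both sides were optimised at B3LYP-D3(BJ)/def2-SVP in gas phase, and at the saddle point the reacting atoms form a ring of six atoms, a chair. Every other level here is a single point on those geometries. How high is the barrier at each level? By how much does each value differ from the one at the geometry's own level? Here the level is B3LYP-D3(BJ)/def2-SVP in the gas phase, energies are told in electronic energy and a barrier is measured from the reactant at its lowest located minimum, save where something else is named.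

For the step as drawn, the calculation gives a 33.6 kcal/mol barrier above the reactant at its lowest located minimum, in electronic energy at B3LYP-D3(BJ)/def2-SVP in the gas phase. A different basis set on the same geometries brings a 33.6 kcal/mol barrier above the reactant at its lowest located minimum, in electronic energy at B3LYP-D3(BJ)/6-31G(d)//B3LYP-D3(BJ)/def2-SVP in the gas phase. A third basis set yields a 33.9 kcal/mol barrier above the reactant at its lowest located minimum, in electronic energy at B3LYP-D3(BJ)/def2-TZVP//B3LYP-D3(BJ)/def2-SVP in the gas phase. With a second functional on that third basis set, the same geometries give a 34.9 kcal/mol barrier above the reactant at its lowest located minimum, in electronic energy at PBE0-D3(BJ)/def2-TZVP//B3LYP-D3(BJ)/def2-SVP in the gas phase. The remaining level, with its own functional and its own basis set, gives a 40.0 kcal/mol barrier above the reactant at its lowest located minimum, in electronic energy at ωB97X-D/6-311+G(d,p)//B3LYP-D3(BJ)/def2-SVP in the gas phase.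

The two ends of the step come next, level by level in the same order. The calculation arrives at a reaction energy that comes to 0.7 kcal/mol between the reactant and the product, each at its lowest located minimum, in electronic energy at B3LYP-D3(BJ)/def2-SVP in the gas phase. The two other basis sets give a reaction energy that comes to 0.9 kcal/mol between the reactant and the product, each at its lowest located minimum, in electronic energy at B3LYP-D3(BJ)/6-31G(d)//B3LYP-D3(BJ)/def2-SVP in the gas phase and a reaction energy that comes to 1.1 kcal/mol between the reactant and the product, each at its lowest located minimum, in electronic energy at B3LYP-D3(BJ)/def2-TZVP//B3LYP-D3(BJ)/def2-SVP in the gas phase. Next stand a reaction energy that comes to 0.8 kcal/mol between the reactant and the product, each at its lowest located minimum, in electronic energy at PBE0-D3(BJ)/def2-TZVP//B3LYP-D3(BJ)/def2-SVP in the gas phase and a reaction energy that comes to 1.2 kcal/mol between the reactant and the product, each at its lowest located minimum, in electronic energy at ωB97X-D/6-311+G(d,p)//B3LYP-D3(BJ)/def2-SVP in the gas phase.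

What remains is the shift of the barrier, taken in the same order. For the second basis set, in electronic energy in the gas phase, the change from B3LYP-D3(BJ)/def2-SVP to B3LYP-D3(BJ)/6-31G(d)//B3LYP-D3(BJ)/def2-SVP moves the barrier, counted from the reactant at its lowest located minimum, by 0.0 kcal/mol: the two values count as about the same. For the third basis set, in electronic energy in the gas phase, the change from B3LYP-D3(BJ)/def2-SVP to B3LYP-D3(BJ)/def2-TZVP//B3LYP-D3(BJ)/def2-SVP moves the barrier, counted from the reactant at its lowest located minimum, by 0.3 kcal/mol: the two values count as about the same. With the second functional, in electronic energy in the gas phase, the change from B3LYP-D3(BJ)/def2-SVP to PBE0-D3(BJ)/def2-TZVP//B3LYP-D3(BJ)/def2-SVP raises the barrier, counted from the reactant at its lowest located minimum, by 1.3 kcal/mol. For the remaining level, in electronic energy in the gas phase, the change from B3LYP-D3(BJ)/def2-SVP to ωB97X-D/6-311+G(d,p)//B3LYP-D3(BJ)/def2-SVP raises the barrier, counted from the reactant at its lowest located minimum, by 6.4 kcal/mol.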